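`C[N:6]1[C:9](=[O:3])[C:8](=O)[C:5](Cl)=[C:1]1c1ccc([N+](=O)[O-])cc1>>C/[N:6]=[C:1](\c1ccc([N+](=O)[O-])cc1)[C:5](Cl)=[C:8]=O.[C-:9]#[O+:3]`

`C[N:6]1[C:9](=[O:3])[C:8](=O)[C:5](Cl)=[C:1]1c1c(F)c(F)c(F)c(F)c1F>>C/[N:6]=[C:1](\c1c(F)c(F)c(F)c(F)c1F)[C:5](Cl)=[C:8]=O.[C-:9]#[O+:3]`

Each of the two reactions drawn here, read from left to right, is a loss of carbon monoxide from a pyrrole-2,3-dione to an imidoylketene.

The single change between the two structures is the group on C1: a phenyl ring with a nitro group at the ring position opposite its link to C1 in the 4-nitrophenyl member, and a phenyl ring with fluorine on all five free ring carbons in the pentafluorophenyl member. The rest of the structure is shared. Each reactant is a five-membered ring of one nitrogen and four carbon atoms. In both members N6 carries a methyl group and is bonded to C9 and C1; C9 and C8 are adjacent carbonyl carbons, C9 double-bonded to O3 and C8 to an unlabelled oxygen; C5 carries a chlorine atom and is double-bonded to C1. In both reactions two bonds break, N6-C9 and C9-C8, and no new connection between atoms forms. C9 departs with O3, and C9-O3, drawn double in the ring, is drawn triple in carbon monoxide. In the open chain that remains, N6-C1 rises to a double bond, C5-C1 drops to a single bond, and C8-C5 rises to a double bond. The changed group therefore stands on C1, an end of neither breaking bond but directly bonded to N6, an end of N6-C9. The products of each reaction are carbon monoxide and an open-chain imidoylketene, in which C1 carries the member's group, C5 keeps the chlorine atom and C8 its oxygen.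

The numbers compared are barriers at B3LYP-D3(BJ)/def2-SVP in the gas phase; either member's barrier starts from the reactant at its lowest located minimum; at 1.0 kcal/mol or less a gap counts as too close to call; the geometries come from B3LYP-D3(BJ)/def2-SVP for both kinds of energy, the harmonic frequencies from the same level; the zero-point-corrected energy is the electronic energy plus the zero-point energy of the harmonic vibrations.

In electronic energy one finds a barrier of 49.7 kcal/mol for the 4-nitrophenyl member and of 48.2 kcal/mol for the pentafluorophenyl member; between the two lies a gap of 1.5 kcal/mol, the pentafluorophenyl member being the lower.

In the zero-point-corrected energy, the 4-nitrophenyl member has a barrier of 46.0 kcal/mol and the pentafluorophenyl member one of 44.7 kcal/mol: the two lie 1.3 kcal/mol apart, and the pentafluorophenyl member has the lower barrier.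

From electronic energy to the zero-point-corrected energy the 4-nitrophenyl member's barrier moves by -3.7 kcal/mol and the pentafluorophenyl member's by -3.5 kcal/mol; with its sign, as the pentafluorophenyl member's barrier less the 4-nitrophenyl member's, the gap reads -1.5 kcal/mol and then -1.3 kcal/mol: a move of 0.2 kcal/mol.

For the 202 pairs counted in this class, which 139 reactions make up, a single barrier moves by a median of 3.4 kcal/mol, the gap of a pair by a median of 0.1 kcal/mol, signs left aside; eight of ten gaps keep within 0.2 kcal/mol; 139 of the pairs have a gap that is called in electronic energy: in the zero-point-corrected energy the order is kept in 138 of these, turned round in none and too close to call in 1; the count holds this pair too.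

When a further pair of the class is taken up, take the gap in electronic energy as the estimate of the gap in the zero-point-corrected energy, usually to within 0.2 kcal/mol; a single barrier is another matter: its median move, 3.4 kcal/mol, is at least twice the gap's, 0.1 kcal/mol; these numbers leave aside how near the harmonic treatment comes to the truth.

The gap of this pair moves by 0.2 kcal/mol, which lies within the 0.2 kcal/mol of eight in ten; the order of the two holds, with the pentafluorophenyl member the lower in electronic energy as in the zero-point-corrected energy.

How often such an estimate holds was counted on some computed cases of the class; for further cases it may hold less often.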